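Which bonds change between which atoms in the reaction `C[C:1]#[N+:3][O-:6].FC(F)(F)/[N:8]=[CH:5]/c1ccccc1>>C[C:1]1=[N:3][O:6][C@H:5](c2ccccc2)[N:8]1C(F)(F)F`, and how high is its barrier?

On the left, C1 carries a methyl group and is drawn with a triple bond to N3, which bears a formal positive charge and is joined to O6, the bearer of a formal negative charge. In the second molecule, N8 carries a trifluoromethyl group and is drawn with a double bond to C5, which carries a phenyl group and one hydrogen.

The step drawn here, read from left to right, is a 1,3-dipolar cycloaddition of a nitrile oxide to an imine.

Two bonds form: O6-C5 joins the oxygen end of the nitrile oxide to the imine carbon, and C1-N8 joins the nitrile oxide carbon to the imine nitrogen. N8-C5 drops to a single bond. C1-N3, triple on the left, is drawn double on the right, and the formal charges on N3 and O6 are gone. The product holds a ring of five atoms, running C1, N3, O6, C5, N8. At the saddle point, the reacting atoms form a ring of five atoms. C5, bonded to the phenyl group, its hydrogen, O6 and N8, is a stereocentre in the product, and the drawing gives it one configuration. N8 is bonded to three carbon atoms in the product.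

Barriers are heights above the separated molecules; a solvent model enters by single points alone, on the geometries optimised in the gas phase; the level is B3LYP-D3(BJ)/def2-SVP throughout, and the kind of energy is electronic. This step's barrier stands at 6.6 kcal/mol in the gas phase and at 8.2 kcal/mol in a conductor-like polarizable continuum model of toluene, a shift of +1.6 kcal/mol with the change of medium. In the class as counted, 73 steps, the shift of the barrier has +1.1 kcal/mol as its median and +0.4 kcal/mol to +1.7 kcal/mol as the span of eight in ten; this step is one of the counted; it lies within that span. Should a further step of the class come up, to get the barrier in the conductor-like model of toluene, add 1.1 kcal/mol to the one in the gas phase, the margin being 0.7 kcal/mol, the span's greatest distance from the median; such a margin leaves the continuum model's own error aside; at 0.7 kcal/mol the margin is over half of the median's 1.1 kcal/mol: the rule says which way the barrier shifts rather than how far. Carried out on this step, the rule gives 6.6 kcal/mol plus 1.1 kcal/mol, that is 7.7 kcal/mol; the calculation in the conductor-like model of toluene gives 8.2 kcal/mol, so that 0.5 kcal/mol lies between the two, inside the margin; the barrier in the gas phase, left as it is, lies 1.6 kcal/mol from the value computed in the conductor-like model of toluene.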